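Reading `[BH3-:6][NH3+:9].N#Cc1ccc([C:3](C2CC2)=[O:2])cc1>>[BH2:6][NH2:9].N#Cc1ccc([C@@H:3](C2CC2)[OH:2])cc1`, I have to make H6-C3 and H9-O2 and break B6-H6 and H9-N9. The step drawn here, read from left to right, is a transfer of two hydrogens from an amine borane to a carbonyl group. On the left, B6 carries H6 and a formal minus charge, while N9 carries H9 and a formal plus charge. The other partner is a ketone: C3 holds O2 by a double bond and bears a three-membered carbon ring and a benzene ring with a cyano group para to it. On the right, the former H6 sits on C3 and the former H9 on O2, which gives an alcohol, and C3-O2 drops to a single bond. B6 and N9 stay joined in the second product.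

How high is the barrier for this exchange? How much does that number change when the same structures go to other levels, and what does the dispersion term do to it? The saddle point and the minima on both sides were optimised at B3LYP-D3(BJ)/def2-SVP, and every other level here is a single point on those structures. The level is B3LYP-D3(BJ)/def2-SVP in the gas phase and the energies are given in electronic energy, unless something else is named; a barrier is counted from the separated molecules. The step itself comes with a 2.2 kcal/mol barrier in electronic energy above the separated molecules at B3LYP-D3(BJ)/def2-SVP in the gas phase.

Now three further levels, one functional after another. One single point brings an 8.5 kcal/mol barrier in electronic energy above the separated molecules at B3LYP/def2-SVP//B3LYP-D3(BJ)/def2-SVP in the gas phase. Next comes a 4.7 kcal/mol barrier in electronic energy above the separated molecules at M06-2X/6-311+G(d,p)//B3LYP-D3(BJ)/def2-SVP in the gas phase. The third brings a 6.5 kcal/mol barrier in electronic energy above the separated molecules at ωB97X-D/def2-TZVP//B3LYP-D3(BJ)/def2-SVP in the gas phase.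

And the two ends of the step, the ketone and amine borane against the alcohol and its boron-nitrogen partner? The calculation places them at a reaction energy of -14.4 kcal/mol in electronic energy between the separate, relaxed molecules of the two sides at B3LYP-D3(BJ)/def2-SVP in the gas phase. The single points start with a reaction energy of -13.6 kcal/mol in electronic energy between the separate, relaxed molecules of the two sides at B3LYP/def2-SVP//B3LYP-D3(BJ)/def2-SVP in the gas phase. Next comes a reaction energy of -20.4 kcal/mol in electronic energy between the separate, relaxed molecules of the two sides at M06-2X/6-311+G(d,p)//B3LYP-D3(BJ)/def2-SVP in the gas phase. The third entry is a reaction energy of -17.2 kcal/mol in electronic energy between the separate, relaxed molecules of the two sides at ωB97X-D/def2-TZVP//B3LYP-D3(BJ)/def2-SVP in the gas phase.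

That leaves the shifts in the barrier, taken in the same order against the level of the geometry. For the dispersion term, at B3LYP-D3(BJ)/def2-SVP, in electronic energy, the D3(BJ) dispersion term lowers the barrier, counted from the separated molecules, by 6.3 kcal/mol. Next in line, in electronic energy in the gas phase, the change from B3LYP-D3(BJ)/def2-SVP to M06-2X/6-311+G(d,p)//B3LYP-D3(BJ)/def2-SVP raises the barrier, counted from the separated molecules, by 2.5 kcal/mol. And for the third level, in electronic energy in the gas phase, the change from B3LYP-D3(BJ)/def2-SVP to ωB97X-D/def2-TZVP//B3LYP-D3(BJ)/def2-SVP raises the barrier, counted from the separated molecules, by 4.3 kcal/mol.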